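Here is the step, an aryl iodide carrying a dioxazole ring and a copper complex: `C[C@]1(c2ccccn2)ON=C(c2cc[c:2]([I:1])cc2)O1.[Cu:3]<-1([N:4]2C(CCC2)=O)<-[n]2ccccc2-c2[n]1cccc2>>[Cu:3]<-1(<-[n]2ccccc2-c2cccc[n]12)([N:4]1CCCC1=O)([I:1])[c:2]1ccc(C2O[C@](c3ccccn3)(C)ON=2)cc1`

Energies and geometries stem from the neural network potential OrbMol v2.

Start at the far end of the first molecule, with the methyl group. It sits on a ring carbon that also bears a pyridine ring, and that carbon belongs to a five-membered ring of two oxygens, one nitrogen and two carbons. Walk round to the other ring carbon, double-bonded to the nitrogen, and you step onto a benzene ring. At its para position you reach C2, and on C2 you find I1. Cross to the second molecule and you arrive at Cu3.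

What sits on the metal? The ligands on Cu3 at the start include bipyridine and a deprotonated pyrrolidinone. You will find N4 in a five-membered ring, bonded to a carbonyl carbon, and Cu3-N4 is drawn as a bond.

Which atoms move? As the drawing has it, Cu3-C2 and Cu3-I1 form, and C2-I1 breaks. What happens here is the cleavage of an aryl-halogen bond at a neutral copper complex, an oxidative addition. Now the questions the drawing leaves open. Do the partners stand as one unit? The two drawn molecules form a single complex at the start. Is I1 already on the metal? At the start the aryl halide lies beside the complex and is not bound to Cu3, so the barrier holds its whole approach. Which spin state do you assign? The complex was taken as a singlet throughout.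

Now follow the shape. What becomes of the old bond? C2-I1 measures 2.40 Å at the top, against 2.09 Å at the outset and 3.04 Å at the finish. And the new ones? Cu3-C2 is 2.06 Å at the top and 1.90 Å at the finish. Cu3-I1 runs from 2.54 Å at the top to 2.49 Å at the finish. What of the angles at the metal? At the top the angle C2-Cu3-I1 is 62°, at the finish 86°. At the top the angle N4-Cu3-C2 is 93°, at the finish 84°. And the nitrogen already on it? Cu3-N4 runs from 1.97 Å at the top to 1.90 Å at the finish.

Turn now to the energies. OrbMol v2 aims to copy ωB97M-V/def2-TZVPD, and a small network taught at that level on similar steps corrected its electronic energies. The electronic energies hold no zero-point energy. The scale is gas-phase electronic energy, from the first minimum, if nothing else is said. This step carries a 24.4 kcal/mol barrier in electronic energy. One arrangement and conformer of the partners was followed, and a lower one is not ruled out. Where does it finish? The step ends 19.2 kcal/mol above its start in electronic energy. The finish faces 5.2 kcal/mol in electronic energy for the reverse step.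

And the free energy? Here you read a free energy barrier of 23.2 kcal/mol at 298 K and one atmosphere (low modes after Grimme). The thermal terms stem from the potential without the correction. In free energy at 298 K, the end minus the start is 17.1 kcal/mol. At the end of this step one nitrogen of the chelating ligand is held only loosely by copper.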